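The one new bond to be made in `C/[C:8]([N:7]=[N+:4]=[N-:9])=[N:1]\c1ccc(-c2ccccc2F)cc1>>C[c:8]1[n:7][n:4][n:9][n:1]1-c1ccc(-c2ccccc2F)cc1` is N1-N9, and no bond is lost outright. C8-N7 gains double-bond character and N1-C8 drops to a single bond, while N4-N9 passes from the azide group into the new ring. Along the open chain, N1 is double-bonded to C8, C8 carries N7, and N7, N4 and N9 make up the azide group, with N9 at its outer end. The methyl group stays on C8 and the fluorinated biphenyl group stays on N1. The drawn product holds a five-membered ring of one carbon and four nitrogen atoms.

The step drawn here, read from left to right, is an azide-tetrazole ring closure.

How high is the saddle point that separates the open chain from the ring? How does that figure move when another kind of energy is quoted for the same saddle point, and how does it move when another level of theory is applied to the same geometries? And where does the step end?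

Barriers are counted from the minimum at the reactant end of the path; unless something else is named they are given in electronic energy, in the gas phase, at ωB97M-V/def2-TZVP//B3LYP-D3(BJ)/def2-SVP. For this ring closure the calculation finds a barrier of 14.9 kcal/mol in electronic energy above the minimum at the reactant end of the path at ωB97M-V/def2-TZVP//B3LYP-D3(BJ)/def2-SVP in the gas phase.

The kinds of energy come next, starting from that bare electronic figure. With the vibrational ground state included, the saddle point carries a barrier of 14.4 kcal/mol in electronic energy with zero-point energy above the minimum at the reactant end of the path at ωB97M-V/def2-TZVP//B3LYP-D3(BJ)/def2-SVP in the gas phase. The thermal correction to enthalpy brings the next entry, a barrier of 13.9 kcal/mol in enthalpy above the minimum at the reactant end of the path at ωB97M-V/def2-TZVP//B3LYP-D3(BJ)/def2-SVP in the gas phase. Passing on to free energy, the calculation arrives at a barrier of 15.1 kcal/mol in free energy (harmonic, 1 atm) above the minimum at the reactant end of the path at ωB97M-V/def2-TZVP//B3LYP-D3(BJ)/def2-SVP in the gas phase. A different treatment of the low vibrational modes leads to a barrier of 14.9 kcal/mol in free energy (low modes after Grimme, 1 atm) above the minimum at the reactant end of the path at ωB97M-V/def2-TZVP//B3LYP-D3(BJ)/def2-SVP in the gas phase.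

The standard state of a free energy names the reference concentration of each dissolved species to which that free energy refers. Changing the reference from a pressure to a concentration, the harmonic treatment provides a barrier of 15.1 kcal/mol in free energy (harmonic, 1 M) above the minimum at the reactant end of the path at ωB97M-V/def2-TZVP//B3LYP-D3(BJ)/def2-SVP in the gas phase. The treatment of low modes on the same reference provides a barrier of 14.9 kcal/mol in free energy (low modes after Grimme, 1 M) above the minimum at the reactant end of the path at ωB97M-V/def2-TZVP//B3LYP-D3(BJ)/def2-SVP in the gas phase.

The same comparison can be made on the level that produced the geometries. There, going from electronic energy to electronic energy with zero-point energy at B3LYP-D3(BJ)/def2-SVP in the gas phase moves the barrier, counted from the minimum at the reactant end of the path, by 0.5 kcal/mol, which counts as about the same. For the harmonic free energy at that level, going from electronic energy to free energy (harmonic, 1 atm) at B3LYP-D3(BJ)/def2-SVP in the gas phase moves the barrier, counted from the minimum at the reactant end of the path, by 0.2 kcal/mol, which counts as about the same. For the treatment of low modes, going from electronic energy to free energy (low modes after Grimme, 1 atm) at B3LYP-D3(BJ)/def2-SVP in the gas phase moves the barrier, counted from the minimum at the reactant end of the path, by 0.0 kcal/mol, which counts as about the same.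

Now the geometries stay fixed and only the level of theory changes. Set side by side, with the saddle point and the minima on both sides kept as optimised at B3LYP-D3(BJ)/def2-SVP, the barrier in electronic energy above the minimum at the reactant end of the path in the gas phase comes to 14.1 kcal/mol at B3LYP-D3(BJ)/def2-SVP, 12.8 kcal/mol at B3LYP/6-31G(d), 14.5 kcal/mol at B3LYP-D3(BJ)/def2-TZVP, 17.8 kcal/mol at M06-2X/def2-TZVP and 14.9 kcal/mol at ωB97M-V/def2-TZVP. Each of these levels can also be read against the level of the geometries. On the smaller basis set, going from B3LYP-D3(BJ)/def2-SVP to B3LYP/6-31G(d)//B3LYP-D3(BJ)/def2-SVP, in electronic energy in the gas phase, lowers the barrier, counted from the minimum at the reactant end of the path, by 1.3 kcal/mol (this shift includes the effect of dropping the dispersion correction). With the triple-zeta basis set, going from B3LYP-D3(BJ)/def2-SVP to B3LYP-D3(BJ)/def2-TZVP//B3LYP-D3(BJ)/def2-SVP, in electronic energy in the gas phase, moves the barrier, counted from the minimum at the reactant end of the path, by 0.4 kcal/mol, which counts as about the same. With the other functional, going from B3LYP-D3(BJ)/def2-SVP to M06-2X/def2-TZVP//B3LYP-D3(BJ)/def2-SVP, in electronic energy in the gas phase, raises the barrier, counted from the minimum at the reactant end of the path, by 3.7 kcal/mol.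

What remains is the far side of the saddle point, the closed ring.

The ring closure shows a -11.8 kcal/mol reaction energy in electronic energy between the minima at the two ends of the path at B3LYP-D3(BJ)/def2-SVP in the gas phase. The step ends with a -18.1 kcal/mol reaction energy in electronic energy between the minima at the two ends of the path at ωB97M-V/def2-TZVP//B3LYP-D3(BJ)/def2-SVP in the gas phase.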